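A synthetic chemist looks at this drawing and asks first what sits on which carbon. The starting material, `Clc1ccc([CH:6]2[CH:7]=[CH:5][CH2:11][CH:2]=[CH:3]2)cc1`, is a six-membered carbon ring with two double bonds, and it carries a chlorophenyl group. That aryl group sits on C6, which also bears H6. Across the ring stands C11, which bears H11 and a second hydrogen that stays on the ring. The neighbours of C6 are C7 and C3, and the neighbours of C11 are C5 and C2. The double bonds are drawn as C7-C5 and C2-C3, so each of the two saturated carbons has a double bond on either side. The chlorine stands on the other ring, and no bond of that ring has to be made or broken.

The reaction as drawn is `Clc1ccc([C@H:6]2[CH:7]=[CH:5][CH2:11][CH:2]=[CH:3]2)cc1>>Clc1ccc(-[c:6]2[cH:7][cH:5][cH:11][cH:2][cH:3]2)cc1.[H][H]`.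

The step drawn here, read from left to right, is a loss of dihydrogen from a cyclohexa-1,4-diene to an arene.

Only two hydrogens leave the ring. H6-C6 and C11-H11 must break, and H6-H11 is the one new bond that forms. Around the ring, the drawing goes from two double bonds and four single bonds to an arene ring, with no saturated carbon left in it. C6 keeps its aryl group, and the products are the biaryl `Clc1ccc(-c2ccccc2)cc1` and `[H][H]`.

From the structures one would expect no intermediate on this route. The forecaster reasoned that both carbon-hydrogen bonds must stretch while H6-H11 closes, so that the path should run in one stage through a single cyclic transition state. The forecaster reasoned that H6-C6 would be weaker than C11-H11 because C6 also carries the aryl group. Any radical or charge character at C6 should spread into the chlorophenyl ring. H6-C6 should therefore change before C11-H11 along the path. The forecaster argued that the transition state would be central because the step should be only moderately downhill and symmetric in its change of geometry. The forecaster reasoned that six electrons must reorganize through one cyclic arrangement, and it expected the aryl group to ease the climb a little.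

Now the calculation, and the walk along the path. Unless something else is named, an energy here is an electronic energy at B3LYP-D3(BJ)/def2-SVP in the gas phase, and a barrier is counted from the minimum at the reactant end of the path. The bond orders are of Wiberg's kind, in the IAO basis.

How many stages lie between the two ends of the path? The blind forecast that the path would run in one stage holds: the path runs in one stage.

Stop on the climb and look at the two departing hydrogens: how far apart they stand, and how far each has moved from its carbon. 26% into the stretch of the path in which the bonds change, the electronic energy at B3LYP-D3(BJ)/def2-SVP in the gas phase stands at 42.1 kcal/mol above the minimum at the reactant end of the path; H6-H11 is 1.20 Å long (bond order 0.23), H6-C6 is 1.40 Å long (0.62), C11-H11 is 1.35 Å long (0.65).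

How far along the stretch of bond change does the top of the climb lie? The transition state comes at 36% of the stretch of the path in which the bonds change. The blind forecast that the transition state would be central holds: judged by how far the bond changes have come, the transition state is central.

How much does it cost to get up there? The calculation puts the climb at a 45.2 kcal/mol barrier in electronic energy above the minimum at the reactant end of the path at B3LYP-D3(BJ)/def2-SVP in the gas phase. Beside it stands a 48.6 kcal/mol barrier in electronic energy above the minimum at the reactant end of the path at ωB97M-V/def2-TZVP//B3LYP-D3(BJ)/def2-SVP in the gas phase. The blind forecast of 42.0 kcal/mol for the barrier in electronic energy above the minimum at the reactant end of the path at B3LYP-D3(BJ)/def2-SVP in the gas phase came out 3.2 kcal/mol too low.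

Now set the two carbon-hydrogen bonds against each other: does one of them part from its carbon ahead of the other? The blind forecast that H6-C6 would change before C11-H11 along the path does not hold: along the path H6-C6 and C11-H11 change together. H6-C6 and C11-H11 are about equally far along at the transition state. The midpoints of the two bonds tell the same thing in figures: H6-C6 is half changed at 36% of the stretch of the path in which the bonds change, and C11-H11 is half changed at 37% of that stretch.

Past the top, look once more at the same two hydrogens, at the distance between them and at what still ties each one to the ring.

74% into the stretch of the path in which the bonds change, the electronic energy at B3LYP-D3(BJ)/def2-SVP in the gas phase stands at 30.0 kcal/mol above the minimum at the reactant end of the path; H6-H11 is 0.78 Å long (bond order 0.85), H6-C6 is 1.89 Å long (0.10), C11-H11 is 1.86 Å long (0.10).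

The point at 74% of that stretch is not the path's end: its energy stands 36.5 kcal/mol above the minimum at the product end of the path.

The step as a whole has a -6.5 kcal/mol reaction energy in electronic energy between the minima at the two ends of the path at B3LYP-D3(BJ)/def2-SVP in the gas phase.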